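The path begins at its reactant end, with every bond still as drawn: `COC(=O)[C:11]1=[CH:1][C@@H:8]2[C:3](=O)[O:9][C@H:10]1[C:7](C)=[C:6]2SC>>COC(=O)[c:11]1[cH:1][cH:8][c:6](SC)[c:7](C)[cH:10]1.O=[C:3]=[O:9]`. The step drawn here, read from left to right, is a retro-Diels-Alder loss of carbon dioxide from the bicyclic adduct of a 2-pyrone and an alkyne.

The reactant is a bridged bicycle with two bridgehead carbons, C8 and C10, each of which carries one hydrogen and is a stereocentre as drawn. Three bridges of two atoms each run between these carbons. One bridge is the C1-C11 double bond, with C1 bonded to C8 and C11 bonded to C10. The second is the C6-C7 double bond, with C6 bonded to C8 and C7 bonded to C10. The third is the lactone bridge: the carbonyl carbon C3 is bonded to C8, the ring oxygen O9 is bonded to C10, and O9-C3 is drawn as a single bond.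

The carbons of the two alkene bridges bear different groups. C1 carries a hydrogen and C11 carries the methyl ester group. C6 carries the methylthio group and C7 carries a methyl group. Around the bridgeheads, C8 therefore has the hydrogen-bearing C1 on one side and the sulfur-bearing C6 on the other, while C10 has the ester-bearing C11 on one side and the methyl-bearing C7 on the other.

Two bonds are drawn as breaking, C8-C3 and C10-O9, and none as forming. These are the two bonds that tie the lactone bridge to the bridgeheads. With both broken, C3 and O9 leave as carbon dioxide, `O=[C:3]=[O:9]`: O9-C3 rises to a double bond, and C3 keeps its carbonyl oxygen.

The atoms C8, C1, C11, C10, C7 and C6 make up the benzene ring of `COC(=O)[c:11]1[cH:1][cH:8][c:6](SC)[c:7](C)[cH:10]1`. C8-C1, C8-C6, C11-C10 and C10-C7 are drawn single in the reactant and gain double-bond character, while C1-C11 and C6-C7, drawn double, become bonds of that benzene ring. The groups stay where they were: the ester on C11, the methylthio group on C6, the methyl group on C7, and hydrogens on C1, C8 and C10. C11 and C6 lie opposite each other across the ring. Neither C8 nor C10 remains a stereocentre.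

How far a bond has come means the share that it has made of its change in Wiberg bond order between the path's two ends; energies are electronic, at B3LYP-D3(BJ)/def2-SVP, in the gas phase, counted from the minimum at the reactant end of the path. The step has a barrier of 13.1 kcal/mol and a reaction energy of -52.6 kcal/mol. The saddle point in numbers: C8-C3 1.70 Å (bond order 0.70) and C10-O9 1.92 Å (bond order 0.46). At the saddle point the two breaking bonds have come 36% of their way on the mean; its class, 372 steps computed alike, has a median of 39%, with eight of ten from 36% to 41%: this step lies at the lower edge of that span, within a point of its end. Up to a reaction energy of -53.4 kcal/mol, their median, these steps make up the more downhill half, with saddle points at a median of 39%; the other half at 39%: within a point of each other: in this class the two halves do not part; this step is of the less downhill half. Beside two other classes computed alike, from the most downhill on, each with its median reaction energy and the median of how far the bonds have come at its saddle points: this step's class, 372 steps: -53.4 kcal/mol, 39%; a loss of carbon dioxide from a beta-lactone ([2+2] cycloreversion to an alkene), 170 steps: -14.9 kcal/mol, 59%; a [2,3]-sigmatropic rearrangement of a propargylic sulfenate to an allenyl sulfoxide, 78 steps: +4.1 kcal/mol, 50%. Of every 100 steps of this step's class 0 have the bond in C8-C3's place further along at the saddle point, 83 the one in C10-O9's place, and in 17 the two are level or no call can be made; in this step C10-O9 is the further along. On a next step of this step's class allow for 3 points to either side of the class's median: eight of ten or more of its steps lie within that. At the more reliable ωB97M-V/def2-TZVP the median reaction energy for the [2,3]-sigmatropic rearrangement of a propargylic sulfenate to an allenyl sulfoxide would be about -4 kcal/mol in place of +4.1 kcal/mol, so over half of the steps counted for it are downhill, not uphill.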